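How high is the barrier for this four-membered ring, `C[C@:4]1(c2cccc([N+](=O)[O-])c2)[CH2:8][C:9](=O)[O:6]1`, when it reacts?

Let us begin with what the drawing tells us, before any energy comes in. The ring holds four atoms: C4, C8, C9 and O6. C4 bears no hydrogen: it carries a methyl group and a benzene ring with a nitro group in the meta position, and its two remaining bonds go to C8 and O6. C8 is a plain methylene group between C4 and C9. C9 is a carbonyl carbon: it bears a double-bonded oxygen outside the ring and is joined to O6, so C9 and O6 form an ester linkage closed into the ring.

Now the reaction as drawn: `C[C@:4]1(c2cccc([N+](=O)[O-])c2)[CH2:8][C:9](=O)[O:6]1>>C[C:4](c1cccc([N+](=O)[O-])c1)=[O:6].O=[C:9]=[CH2:8]`. Compare the two sides atom by atom. On the right, C4 and O6 stand in one molecule and C8 and C9 stand in the other, so the ring is cut across at two bonds. C8-C4 breaks and O6-C9 breaks, both in the same step. C4-O6 rises to a double bond, and the fragment around C4 is a ketone that carries the methyl group and the aryl ring. C8-C9 rises to a double bond, and C9 keeps its carbonyl oxygen, so the second fragment is ketene, with C9 doubly bonded on both sides. One molecule goes in and two come out. The nitro group has no part in the bonds that change. The question now is how high the barrier of this step stands.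

Each number in a solvent rests on single points at the gas-phase geometries, in electronic energy at B3LYP-D3(BJ)/def2-SVP, and is set against the gas phase; the barrier is counted from the minimum at the reactant end of the path; up to 0.5 kcal/mol counts as about the same.

The calculation finds a barrier of 47.7 kcal/mol in the gas phase for this step.

The methyl group and the aryl ring stay on C4 on both sides of the arrow.

The conductor-like model raises the barrier by 0.4 kcal/mol in acetonitrile and raises it by 0.3 kcal/mol in toluene: both count as about the same as in the gas phase.

SMD raises the barrier by 0.8 kcal/mol in acetonitrile and raises it by 0.7 kcal/mol in toluene.

For each solvent the two continuum models, the conductor-like one and SMD, give barriers within 0.5 kcal/mol of each other.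

By charge is meant the IAO charge.

The labelled atoms are the ring atoms C4, O6, C8 and C9 as drawn; at them C8-C4 and O6-C9 break, and C8-C9 and C4-O6 each rise to a double bond.

The labelled atoms bear 0.17 e more charge, whatever its sign, at the transition state than at the reactant end of the path.

Of every 100 steps computed alike whose labelled atoms bear over 0.10 e more charge, signs aside, at the transition state, acetonitrile in the conductor-like model lowers the barrier in 62, leaves it about the same in 21 and raises it in 17: this step is one of the 21 with about the same barrier; in SMD acetonitrile raises this step's barrier.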